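Look at the two ends of the chain in `O=[C:3]=[CH:7]/[CH:8]=[CH:9]\[CH:4]=[CH:2]/C1CCC1>>O=[C:3]1[CH:7]=[CH:8][CH:9]=[CH:4][C@H:2]1C1CCC1`. Which groups sit on the reacting atoms? At one end, C3 is the central carbon of a ketene, double-bonded to the oxygen and to C7. At the other end, C2 carries one hydrogen and a cyclobutyl group and is double-bonded to C4. The carbons between those ends are C7, C8, C9 and C4, and each of them carries one hydrogen.

As drawn, from left to right, this step is a six-electron ring closure of a dienylketene to a cyclohexa-2,4-dienone.

What is new on the product side? C3-C2 forms. The molecule on the right is a ketone with a six-membered ring, and a cyclobutyl group is its substituent. What is gone from the left-hand side? The ketene unit is gone: C3-C7 drops to a single bond, and C3 is a carbonyl carbon bonded to the oxygen, C7 and C2. C4-C2 drops to a single bond, and C8-C9 drops to a single bond. C7-C8 rises to a double bond, and C9-C4 rises to a double bond. And C2? It has four different partners, namely C3, C4, one hydrogen and the cyclobutyl group, and the product is drawn with one configuration at this stereocentre.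

The geometries come from B3LYP-D3(BJ)/def2-SVP and stay the same at both levels; the comparison is of electronic energies in the gas phase; each reaction energy is taken between the minima at the two ends of the path. This step's reaction energy reads -25.4 kcal/mol at M06-2X/def2-TZVP and -27.4 kcal/mol at ωB97M-V/def2-TZVP; that is a shift of -2.0 kcal/mol. In this class, with 67 steps counted, shifts run from -2.4 kcal/mol to -1.8 kcal/mol in eight cases of ten, with a median of -2.0 kcal/mol; among those counted, this step lies inside that span. As to a further step of the class, the reaction energy at ωB97M-V/def2-TZVP is estimated as the one at M06-2X/def2-TZVP less 2.0 kcal/mol; 0.4 kcal/mol is the margin, that span's farthest reach from its median; such a margin covers the move from one level to the other and says nothing of the error left at the second. On this step -25.4 kcal/mol less 2.0 kcal/mol gives -27.4 kcal/mol, which is the value computed at ωB97M-V/def2-TZVP to the tenth.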